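Student: What does this step do to its atoms, and what margin should I keep on its barrier?

Tutor: Start with the groups on the reacting atoms in `[BH3-:9][NH3+:3].C/[N:6]=[CH:7]/CC1CCC1>>[BH2:9][NH2:3].C[NH:6][CH2:7]CC1CCC1`. In the imine, N6 bears a methyl group, and C7 bears one hydrogen and a methylene that links it to a four-membered carbon ring. A double bond joins N6 and C7. In the amine borane, B9 bears three hydrogens, H9 among them, and a formal negative charge. N3 bears three hydrogens, H3 among them, and a formal positive charge. B9 and N3 are bonded to each other.

As drawn, from left to right, this step is a transfer of two hydrogens from an amine borane to an imine.

On the nitrogen side, H3-N3 breaks and H3-N6 forms. On the boron side, B9-H9 breaks and H9-C7 forms. C7-N6 drops to a single bond. In the new amine `C[NH:6][CH2:7]CC1CCC1`, N6 now bears the former H3 and C7 now bears two hydrogens, the former H9 among them, while B9 and N3 in `BN` each bear two hydrogens and no formal charge.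

Measured from the separated molecules, the two barriers share one level, B3LYP-D3(BJ)/def2-SVP in the gas phase, which also gave geometries and harmonic frequencies; in this class two molecules meet at the saddle point. A barrier with zero-point energy is the electronic barrier plus the change in the energy that vibrations retain at absolute zero. This step's barrier is 4.6 kcal/mol in electronic energy and 3.0 kcal/mol with zero-point energy: a correction of -1.6 kcal/mol. Counted over 78 of the class's steps, the correction has a median of -1.3 kcal/mol; the middle four fifths reach from -1.9 kcal/mol to -0.8 kcal/mol; the step told here lies inside that range. An estimate for a further step of the class: its electronic barrier with 1.3 kcal/mol taken off, give or take 0.6 kcal/mol; at least four counted steps in five bear that out. Tried on this step: 4.6 kcal/mol with 1.3 kcal/mol taken off comes to 3.3 kcal/mol; the calculation gives 3.0 kcal/mol: 0.3 kcal/mol off, inside the margin. B3LYP-D3(BJ)/def2-SVP puts this step's electronic barrier too low: on the same geometries ωB97M-V/def2-TZVP gives 11.6 kcal/mol.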